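`CC/[CH:4]=[CH:5]/[CH:7]=[CH2:2].CO/[CH:8]=[CH:9]/C#N`

Notes to self on this pair. What stays the same in both reactions: the dienophile `CO/[CH:8]=[CH:9]/C#N`, with its methoxy group on C8 and its cyano group on C9, and the four diene carbons C4, C5, C7 and C2. The ethyl case as drawn: `CC/[CH:4]=[CH:5]/[CH:7]=[CH2:2].CO/[CH:8]=[CH:9]/C#N>>CC[C@H:4]1[CH:5]=[CH:7][CH2:2][C@@H:9](C#N)[C@@H:8]1OC`. C2-C9 and C4-C8 form, so a six-membered ring closes. C7-C5 rises to a double bond, while C2-C7, C5-C4 and C9-C8 each drop to a single bond.

What changes is one group, the one on C4. The ethyl group is attached there through carbon; in the second diene, `[CH2:2]=[CH:7]/[CH:5]=[CH:4]/SCC`, an ethylthio group is attached through sulfur. So the change sits directly on an atom that gains a bond, C4, and one end of the diene is altered while C2 at the other end carries only hydrogens.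

Open questions: what happens to the barrier? What happens to the new bond at the changed carbon, and to the new bond at the unchanged end? Where does the charge go?

Barrier first. Here the level is ωB97M-V/def2-TZVP//B3LYP-D3(BJ)/def2-SVP in the gas phase, energies are told in electronic energy and a barrier is measured from the separated molecules, save where something else is named. Each member's transition state is the endo one; the exo paths are not compared here. In the calculation, going from the ethyl member to the ethylthio member lowers the barrier in electronic energy above the separated molecules at ωB97M-V/def2-TZVP//B3LYP-D3(BJ)/def2-SVP in the gas phase by 1.5 kcal/mol, from 26.7 kcal/mol to 25.2 kcal/mol.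

Now the transition states. By bond order is meant the Wiberg bond order in the IAO basis, by charge the IAO charge, at B3LYP-D3(BJ)/def2-SVP. For their overall position on the path, the transition state is early in both members.

Start at the changed carbon: how long is C4-C8 in each optimised structure? Here C4-C8 at the transition state of the ethyl member, 2.19 Å, is shorter than that bond at the transition state of the ethylthio member, 2.32 Å. Then the unchanged end, C2-C9, where the computed structures have C2-C9 at the transition state of the ethylthio member, 2.10 Å, is shorter than that bond at the transition state of the ethyl member, 2.22 Å. Now each member on its own terms. For the ethyl case, C4-C8 and C2-C9 are about equally far along at the transition state of the ethyl member. Within the ethylthio case, C2-C9 at the transition state of the ethylthio member, 2.10 Å, is shorter than C4-C8, 2.32 Å.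

Charges next, beginning on the diene side, at the carbon carrying the changed group: the charge on C4 at the transition state of the ethyl member, -0.11 e, is more positive than that at the transition state of the ethylthio member, -0.27 e. On the dienophile side, the charge on C9 at the transition state of the ethyl member, -0.24 e, is more negative than that at the transition state of the ethylthio member, -0.20 e. For the remaining two ring-forming carbons, the two members are about the same in the charge on C2 and the charge on C8, all at the transition state.

Where does the step end? Computed for the two products, the reaction energy in electronic energy between the separate, relaxed molecules of the two sides at ωB97M-V/def2-TZVP//B3LYP-D3(BJ)/def2-SVP in the gas phase for the ethyl member, -40.0 kcal/mol, and that for the ethylthio member, -39.3 kcal/mol, are about the same.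

One more pair of barriers to keep beside the first: the barrier in electronic energy above the separated molecules at B3LYP-D3(BJ)/def2-SVP in the gas phase for the ethylthio member, 19.2 kcal/mol, is lower than that for the ethyl member, 20.7 kcal/mol.

Does the C4-C8 distance go along with the barrier here?

In this pair the lower barrier in electronic energy above the separated molecules at ωB97M-V/def2-TZVP//B3LYP-D3(BJ)/def2-SVP in the gas phase goes with the longer C4-C8 distance at the transition state.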